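Exam question: for the reaction `C[CH2:5][B-:2]1([N:3](C)[Cl:4])OCCO1>>C[CH2:5][N:3](C)[B:2]1OCCO1.[Cl-:4]`, name the bonds that change, then follow the path from the reactant end toward the product end and state where the transition state lies, how high the barrier stands and in what sequence the bonds change.

Answer: C5-N3 forms, and C5-B2 and N3-Cl4 break. That is one bond made and two lost, and each of the three touches C5 or N3. On the left of the arrow, B2 carries a formal negative charge and four bonds: one to C5 of the ethyl group, one to N3 and two to ring oxygens. The ring is five-membered, with two oxygens, two methylene carbons and the boron. N3 carries Cl4, a methyl group and B2. On the right of the arrow, C5 stands on N3, which also carries the methyl group and B2. There B2 has no formal charge and is joined to N3 and the two ring oxygens, and Cl4 stands alone as chloride. The step drawn here, read from left to right, is a shift of carbon from boron to nitrogen with loss of chloride.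

Three things are open: where the transition state stands, how high the climb is, and how the bonds change relative to one another. The energy along the path comes next. Here the level is B3LYP-D3(BJ)/ma-def2-SVP (with p functions on hydrogen) in a conductor-like polarizable continuum model of tetrahydrofuran, energies are told in electronic energy and a barrier is measured from the minimum at the reactant end of the path, save where something else is named; the geometries were optimised in that medium too. Bond orders are Wiberg bond orders in the IAO basis.

The atoms to watch are C5, N3 and Cl4, with B2 as the atom that C5 has to part from. The point at 4% of the stretch of the path in which the bonds change has an electronic energy at B3LYP-D3(BJ)/ma-def2-SVP (with p functions on hydrogen) in a conductor-like polarizable continuum model of tetrahydrofuran of 3.1 kcal/mol above the minimum at the reactant end of the path, with 2.52 Å for C5-N3 (bond order 0.05), 1.68 Å for C5-B2 (0.83), 2.02 Å for N3-Cl4 (0.78).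

Where does the transition state lie? The transition state comes at 30% of the stretch of the path in which the bonds change. How far have the bond changes come there? Judged by how far the bond changes have come at the transition state, 34% on average (under 40% early, over 60% late), the transition state is early; the per cent of the stretch says where it lies on the way, which is another measure. How high is the climb? The path itself has a 7.1 kcal/mol barrier above the minimum at the reactant end of the path, in electronic energy at B3LYP-D3(BJ)/ma-def2-SVP (with p functions on hydrogen) in a conductor-like polarizable continuum model of tetrahydrofuran. Beside it stands a 16.9 kcal/mol barrier above the minimum at the reactant end of the path, in electronic energy at ωB97M-V/def2-TZVP//B3LYP-D3(BJ)/ma-def2-SVP (with p functions on hydrogen) in a conductor-like polarizable continuum model of tetrahydrofuran.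

The path has a single stage. Do the bonds change together or one after the other? Along the path N3-Cl4 changes before C5-N3, and along the path C5-B2 lags behind N3-Cl4. At the transition state, how does N3-Cl4 stand against the two bonds at C5? At the transition state, N3-Cl4 is further along than C5-N3, and N3-Cl4 is further along than C5-B2 at the transition state.

Now look at C5 again, the atom shared by C5-N3 and C5-B2. The point at 52% of the stretch of the path in which the bonds change has an electronic energy at B3LYP-D3(BJ)/ma-def2-SVP (with p functions on hydrogen) in a conductor-like polarizable continuum model of tetrahydrofuran of 0.8 kcal/mol above the minimum at the reactant end of the path, with 2.11 Å for C5-N3 (bond order 0.50), 1.92 Å for C5-B2 (0.38), 2.59 Å for N3-Cl4 (0.11). The path goes on beyond the point at 52% of that stretch: the energy there is still 80.3 kcal/mol above the minimum at the product end of the path. For the step as drawn, the calculation gives a -79.5 kcal/mol reaction energy between the minima at the two ends of the path, in electronic energy at B3LYP-D3(BJ)/ma-def2-SVP (with p functions on hydrogen) in a conductor-like polarizable continuum model of tetrahydrofuran. With the geometries unchanged, a better level, ωB97M-V/def2-TZVP, gives this step a reaction energy of -70.8 kcal/mol.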